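Student: If someone sees only the drawn structures of this methyl shift, how close can they come to the saddle point and to the height of the barrier?

Let me begin with what the forecaster could see, and what not. It had the two structures, the list of bonds that change, and the method and medium. It had no energy, no length and no bond order. The reaction is `N1[O:6][C@@H:1]1[O:5][CH3:2]>>N([O:6][CH3:2])[CH:1]=[O:5]`. The reactant `[CH3:2][O:5][C@@H:1]1N[O:6]1` has a ring of three atoms, made of the nitrogen, O6 and C1. C1 also carries O5, and O5 carries the methyl carbon C2. In the product `[CH3:2][O:6]N[CH:1]=[O:5]` there is no ring. Between the two pictures C1-O6 breaks, C2-O5 breaks and C2-O6 forms, while C1-O5 rises to a double bond. The reacting atoms C1, O5, C2 and O6 form a ring of four atoms at the transition state.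

Now the reasoning. The forecaster pictured a methyl carbon bound weakly to both oxygens at once, with its hydrogens flattened. It reasoned that such a transfer should be costly, because the carbon would have to be partly bonded to two electronegative atoms by long, weak partial bonds. The forecaster thought that the opening of the small ring and the new carbonyl group would pay back mainly beyond the saddle point. The barrier was therefore expected to be high. For the geometry, the forecaster expected both methyl-oxygen contacts to be stretched well beyond a normal single bond, and it guessed that C2-O5 would be slightly the shorter of the two. The forecaster argued that a shift from oxygen to oxygen should give a balanced, central transition state.

The saddle point and the energies are the RGD1 data set's: electronic energies at B3LYP-D3/TZVP in the gas phase, each side as the set optimised it. The set assigned the saddle point to this reaction with a trained classifier and reports no path followed from it at a DFT level. Bond orders (Wiberg, IAO basis) and IAO charges are ours, at B3LYP-D3(BJ)/def2-SVP on the set's geometries. The set lists the step the other way round, so the barrier at the set's level is counted from the set's energies of the saddle point and of the side told here as the reactant.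

Take the geometry of the methyl group before anything else. For the bond that holds C2 in the reactant, the optimised saddle point has a C2-O5 distance of 2.17 Å at the transition state. On that length, the forecast of 2.02 Å for C2-O5 came out 0.15 Å too short, which counts as a hit. The contact to the other oxygen appears with a C2-O6 distance of 2.09 Å. The forecast of 2.10 Å for C2-O6 came out 0.01 Å too long, which counts as a hit. Set side by side, C2-O5 at the transition state, 2.17 Å, is longer than C2-O6, 2.09 Å. So the guess that C2-O5 would be slightly the shorter of the two did not hold. The ring bond is a different matter, with a C1-O6 distance of 1.51 Å at the transition state.

How far has each bond come? The bond orders answer that: C2-O5 has made 58% of its change in bond order, and C2-O6 has made 41% of its change in bond order. For the ring bond, C1-O6 has made 26% of its change in bond order. The bond from C1 to O5 shows a C1-O5 bond order of 1.32. In the computed shares, C2-O5 is further along than C1-O6 at the transition state, and C2-O5 is further along than C2-O6 at the transition state. Over all three, on average the three forming and breaking bonds stand at 42% of their change in bond order at the transition state. As to where the saddle point stands between the two sides: the blind forecast that the transition state would be central holds: the saddle point is central.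

The energies remain. From reactant to product the calculation finds a reaction energy that comes to -27.7 kcal/mol. The way back meets a 92.0 kcal/mol reverse barrier above the product. In the direction told here the saddle point stands at a barrier of 64.3 kcal/mol above the reactant. Here the blind forecast of 48.0 kcal/mol for the barrier came out 16.3 kcal/mol too low.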